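In `CC(C)([N+](=O)[O-])[C:8]#[CH:9].C1CO[BH:7]O1>>CC(C)([N+](=O)[O-])/[CH:8]=[CH:9]/[B:7]1OCCO1`, the bonds C9-B7 and C8-H7 have to form and B7-H7 has to break. Boron goes onto C9, the terminal carbon of the alkyne. The hydrogen that boron carried goes onto C8, the carbon joined to the centre bearing the nitro group and two methyl groups. C9-C8 is drawn triple on the left and double on the right. The borane `B1OCCO1` is a five-membered ring with two oxygen atoms.

The step drawn here, read from left to right, is a hydroboration of an alkyne by a free monomeric borane, boron and hydrogen adding to one side over four centres.

How high is the saddle point of this step? And is that height one number, or does it depend on the kind of energy being quoted? Each question needs a starting convention, and here it is this: unless the sentence names something else, read every energy as electronic energy at ωB97M-V/def2-TZVP on geometries from B3LYP-D3(BJ)/def2-SVP in the gas phase and every barrier as measured from the separated molecules. On that footing the calculation gives a barrier of 34.3 kcal/mol at ωB97M-V/def2-TZVP//B3LYP-D3(BJ)/def2-SVP in the gas phase, in electronic energy, above the separated molecules.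

What becomes of that number once the molecules vibrate at their lowest level? With zero-point energy included, the step has a barrier of 34.1 kcal/mol at ωB97M-V/def2-TZVP//B3LYP-D3(BJ)/def2-SVP in the gas phase, in electronic energy with zero-point energy, above the separated molecules. Seen as a shift, the barrier, counted from the separated molecules, moves by 0.2 kcal/mol when electronic energy with zero-point energy takes the place of electronic energy at B3LYP-D3(BJ)/def2-SVP in the gas phase: the two values count as about the same.

Does enthalpy move it any further? The step in enthalpy has a barrier of 33.7 kcal/mol at ωB97M-V/def2-TZVP//B3LYP-D3(BJ)/def2-SVP in the gas phase, in enthalpy, above the separated molecules. As a shift, the barrier, counted from the separated molecules, moves by 0.6 kcal/mol when enthalpy takes the place of electronic energy at B3LYP-D3(BJ)/def2-SVP in the gas phase: the two values count as about the same.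

The next question is what free energy does to the same saddle point. In free energy the step carries a barrier of 46.4 kcal/mol at ωB97M-V/def2-TZVP//B3LYP-D3(BJ)/def2-SVP in the gas phase, in free energy (harmonic, 1 atm), above the separated molecules. Put as a shift, the barrier, counted from the separated molecules, rises by 12.1 kcal/mol when free energy (harmonic, 1 atm) takes the place of electronic energy at B3LYP-D3(BJ)/def2-SVP in the gas phase.

Does the treatment of the low modes matter? With those modes handled after Grimme, the step carries a barrier of 47.0 kcal/mol at ωB97M-V/def2-TZVP//B3LYP-D3(BJ)/def2-SVP in the gas phase, in free energy (low modes after Grimme, 1 atm), above the separated molecules. Put as a shift, the barrier, counted from the separated molecules, rises by 12.7 kcal/mol when free energy (low modes after Grimme, 1 atm) takes the place of electronic energy at B3LYP-D3(BJ)/def2-SVP in the gas phase.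

One choice remains open, the standard state. The standard state of a free energy for dissolved species is a fixed concentration, stated as a molarity, at which each species is counted. How does the barrier read on that reference? The harmonic treatment brings a barrier of 44.5 kcal/mol at ωB97M-V/def2-TZVP//B3LYP-D3(BJ)/def2-SVP in the gas phase, in free energy (harmonic, 1 M), above the separated molecules. As a shift, the barrier, counted from the separated molecules, rises by 10.2 kcal/mol when free energy (harmonic, 1 M) takes the place of electronic energy at B3LYP-D3(BJ)/def2-SVP in the gas phase. The treatment after Grimme brings a barrier of 45.1 kcal/mol at ωB97M-V/def2-TZVP//B3LYP-D3(BJ)/def2-SVP in the gas phase, in free energy (low modes after Grimme, 1 M), above the separated molecules. As a shift, the barrier, counted from the separated molecules, rises by 10.8 kcal/mol when free energy (low modes after Grimme, 1 M) takes the place of electronic energy at B3LYP-D3(BJ)/def2-SVP in the gas phase.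

Where does the step lead? Its end is the alkenyl borane `CC(C)(/[CH:8]=[CH:9]/[B:7]1OCCO1)[N+](=O)[O-]`, with C9-B7 and C8-H7 in place. The step has a -48.2 kcal/mol reaction energy at ωB97M-V/def2-TZVP//B3LYP-D3(BJ)/def2-SVP in the gas phase, in electronic energy, between the minima at the two ends of the path. It also has a -49.0 kcal/mol reaction energy at B3LYP-D3(BJ)/def2-SVP in the gas phase, in electronic energy, between the minima at the two ends of the path.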